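Five atoms make up the ring in which everything happens here, and it pays to name them one by one. From `CC(=O)[C:4]#[N+:7][O-:1]` come O1, N7 and C4, bonded in a row, with a formal negative charge on O1 and a formal positive charge on N7. From `CC(=O)O[CH:9]=[CH2:3]` come C9 and C3, joined by a double bond. C4 carries an acetyl group, C9 carries an acetoxy group, and C3 is an unsubstituted methylene end. The product is `CC(=O)O[C@@H:9]1[O:1][N:7]=[C:4](C(C)=O)[CH2:3]1`.

What do the drawings demand? C4-C3 forms and O1-C9 forms, so a ring closes. C4-N7 is drawn triple in the reactant and double in the product. C3-C9 drops to a single bond. That is all the drawings say.

Three things remain open. How high is the climb? Where on the path does the transition state stand? Do the two new bonds close together, or one after the other? Each question calls for a number.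

A word on conventions comes ahead of any number: unless something else is named, an energy here is an electronic energy at B3LYP-D3(BJ)/def2-SVP in the gas phase, and a barrier is counted from the complex of the two partners. Likewise, the bond orders are of Wiberg's kind, in the IAO basis and the charges are IAO charges.

How high, then? The top of the path stands as a 14.5 kcal/mol barrier in electronic energy above the complex of the two partners at B3LYP-D3(BJ)/def2-SVP in the gas phase. A sceptic asks for a second opinion on the same geometry, and that second opinion is a 17.4 kcal/mol barrier in electronic energy above the complex of the two partners at ωB97M-V/def2-TZVP//B3LYP-D3(BJ)/def2-SVP in the gas phase.

Where is that top? In the calculation, the transition state lies at 30% of the stretch of the path in which the bonds change. As for the character of that position, judged by how far the bond changes have come, the transition state is early.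

Now the walk along the path. The thing to watch is the pair of gaps at the two ends of the three-atom row: carbon to carbon at one end, oxygen to carbon at the other. How wide is each gap past the top, and what bond order has each contact reached? The computed path shows that at 48% of the stretch of the path in which the bonds change the electronic energy at B3LYP-D3(BJ)/def2-SVP in the gas phase is 9.4 kcal/mol above the complex of the two partners, with C4-C3 at 1.93 Å (bond order 0.62), O1-C9 at 2.25 Å (0.35).

One point says where the atoms stand there and what the energy is, and a single point is a thin basis for a claim about sequence. What has to be known next is how the same two contacts look close to the product end, where the ring is about to be complete. Are both lengths those of ordinary single bonds there, and where does the energy stand relative to the complex? Near that end, at 97% of that stretch the energy is -30.6 kcal/mol, with C4-C3 at 1.53 Å (bond order 0.98), O1-C9 at 1.60 Å (0.83).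

Is there any pause on the way, a second hump or a resting place between the two closures? On that score, the path has a single stage.

The last open question is the sequence of the two closures, and it needs a measure taken over the whole stretch. The midpoints of change serve as that measure: C4-C3 reaches half of its change at 41% of the stretch of the path in which the bonds change, while O1-C9 reaches half of its change at 60% of that stretch. The computed verdict on the sequence is that along the path O1-C9 lags behind C4-C3.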